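`c12[c:9]([cH:4]ccc2)[n:5](-[c:7]2[n:2]c(N3CCNCC3)nc3[c:8]2[cH:1]ccc3)[cH:3]c1`

Start with what flanks the bond N5-C7: on the one side an indole, held by its ring nitrogen N5, and on the other a quinazoline, held at C7, with a piperazine ring on the carbon that follows N2 around the ring, `c12[c:9]([cH:4]ccc2)[n:5](-[c:7]2[n:2]c(N3CCNCC3)nc3[c:8]2[cH:1]ccc3)[cH:3]c1`. Next to the axis, C9 belongs to a fused ring, C3 bears a hydrogen, C8 belongs to a fused ring and N2 is bare. Take a moment to locate those atoms, and you will see that N5 carries C3 and C9, while C7 carries N2 and C8.

What can move here, given that the start and the end carry the same drawing? No bond forms or breaks: this is a rotation about the bond between two aromatic rings, by way of the flat form. The indole turns as a single unit about N5-C7, taking its benzene ring along, and you can follow it against the quinazoline and its piperazine. Both geometries and energies stem from OrbMol v2, which is a neural network potential.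

Now put your questions to the drawing. Which atoms meet on the way round? How far apart do the ring planes stand at each stage? Does the link itself change? Which hydrogens come nearest to their neighbours? What does the passage cost?

Take the first question. Going through the plane brings C9 past N2 and C3 past C8. The passage with C9 facing C8 was not computed.

How do the ring planes stand? The angle between the two ring planes is about 40° in the starting form, 11° at the top of the barrier and about 40° in the final form. The torsion C9-N5-C7-C8 is 169° at the top of the barrier.

And the link? N5-C7 stays at 1.40 Å throughout. In the starting form the angle N5-C7-N2 is 116°, at the top of the barrier 114°, in the final form 116°.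

Now find the hydrogens: H4 sits on the benzene ring of the indole, on the carbon bonded to C9; H3 sits on C3; H1 sits on the carbon bonded to C8. On the edge where C9 faces N2, the closest contact at the top of the barrier is H4···N2 at 2.27 Å. On the edge where C3 faces C8, the closest contact at the top of the barrier is H3···H1 at 1.66 Å. The potential was fitted to ωB97M-V with def2-TZVPD.

So what does the passage cost? Values are gas-phase electronic energy, counted from the starting minimum, save where noted. You pay an 8.2 kcal/mol barrier in electronic energy. The path started from a single initial conformer. You can also write down 9.0 kcal/mol as the free energy of activation at 298 K (low modes treated after Grimme).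

Where does the molecule end up? End minus start comes to 0.1 kcal/mol in electronic energy, and the two count as level. In free energy at 298 K the end lies at -0.1 kcal/mol against the start.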